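Two bonds have to change in `Fc1cccc([C@@H:6]([CH:8]=[CH2:9])[O:4][C:3](C(Cl)(Cl)Cl)=[NH:2])c1>>Fc1cccc(/[CH:6]=[CH:8]\[CH2:9][NH:2][C:3](C(Cl)(Cl)Cl)=[O:4])c1`: N2-C9 forms and O4-C6 breaks. As drawn, from left to right, this step is a [3,3]-sigmatropic rearrangement of an allylic imidate to an amide (the Overman type). In the reactant, the stereocentre C6 bears one hydrogen, a meta-fluorophenyl ring, the oxygen O4 and the vinyl carbon C8, and the vinyl group ends in the terminal methylene carbon C9. O4 links C6 to C3, which carries a trichloromethyl group and a double bond to N2, and N2 bears one hydrogen. The reacting atoms are N2, C3, O4, C6, C8 and C9; at the saddle point they form a ring of six atoms with a chair shape. Around the nitrogen end of this chain, N2-C3 drops to a single bond and C3-O4 rises to a double bond. At the carbon end, C8-C9 drops to a single bond and C6-C8 rises to a double bond. In the product, C3 is a carbonyl carbon, N2 bears C3, C9 and one hydrogen, and C9 is a methylene carbon between N2 and C8. C6 now bears one hydrogen and the aromatic ring, and across the new C6-C8 double bond that ring and C9 stand cis as drawn. Gas phase, electronic energies, barriers from the reactant at its lowest located minimum; the geometries come from B3LYP-D3(BJ)/def2-SVP. This step's barrier is 28.7 kcal/mol at B3LYP-D3(BJ)/def2-SVP and 27.9 kcal/mol at B3LYP-D3(BJ)/def2-TZVP: it moves by -0.8 kcal/mol. Its class, 211 steps computed alike, has a median of -1.4 kcal/mol for that change, with eight of ten from -2.4 kcal/mol to 0.0 kcal/mol: this step lies inside that span. To estimate the barrier at B3LYP-D3(BJ)/def2-TZVP of a next step computed alike, take its barrier at B3LYP-D3(BJ)/def2-SVP, add the median of the class and keep 1.4 kcal/mol as allowance; eight of ten or more of the counted steps lay inside. If nothing is added, this step's barrier at B3LYP-D3(BJ)/def2-SVP is 0.8 kcal/mol off the one at B3LYP-D3(BJ)/def2-TZVP; with the median added the sum reads 27.3 kcal/mol and misses by 0.6 kcal/mol: within the allowance. The 211 steps counted include this step. With the geometries unchanged, a better level, ωB97M-V/def2-TZVP, gives this step a barrier of 36.2 kcal/mol.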